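The bonds to be made and broken carry their atom labels in the reaction as drawn, `C[C:2](C)=[CH:5][CH2:7][O:6][S@:3](=O)c1ccncc1>>C[C:2](C)([CH:5]=[CH2:7])[S:3](=O)(c1ccncc1)=[O:6]`. The step drawn here, read from left to right, is a [2,3] rearrangement of an allyl sulfinate to an allyl sulfone. In the sulfinate, S3 is a stereocentre as drawn; it bears O6, a second oxygen drawn double, and a pyridine ring through the ring carbon opposite the ring nitrogen. O6 carries the allyl chain at its methylene end, C7. C7 is joined to C5, a carbon with one hydrogen, and C5 is joined by the drawn double bond to C2, which bears two methyl groups. C2-S3 forms and C7-O6 breaks. C2-C5 drops to a single bond, C5-C7 rises to a double bond, and O6-S3 rises to a double bond. In the sulfone, S3 bears two oxygens drawn double and has lost its stereocentre, and C2 is a quaternary carbon that carries S3 and a vinyl group ending in C7. At the saddle point the reacting atoms form a ring of five atoms. The geometries come from B3LYP-D3(BJ)/def2-SVP; the barriers, electronic energies in the gas phase, count from the reactant at its lowest located minimum. This step's barrier is 33.8 kcal/mol at B3LYP/def2-SVP and 35.2 kcal/mol at B3LYP-D3(BJ)/def2-SVP: it moves by +1.4 kcal/mol. In its class the 98 steps computed alike have a median move of -1.2 kcal/mol; eight of ten of those steps lie between -2.2 kcal/mol and +0.3 kcal/mol: this step lies over the upper end of that span. The class's median move, -1.2 kcal/mol, is smaller than the allowance, so it is the allowance that counts; for a next step computed alike expect the barrier at B3LYP-D3(BJ)/def2-SVP within 1.5 kcal/mol of its barrier at B3LYP/def2-SVP plus the class's median: eight of ten or more of the steps counted came within the allowance. This step's own two misses: 1.4 kcal/mol with nothing added, 2.6 kcal/mol with the median added (32.6 kcal/mol against 35.2 kcal/mol); the second is outside the allowance; for this one step adding the median widens the miss. The 98 steps counted do not include this step.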